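Start with what the forecaster had in front of it: the structures, the bonds that change, the level, the medium and the question. What was hidden from it? Every number of the calculation. You get the same view, so here is the step as drawn: `c1c[n:1]ccc1C1CCC1.C[C:2](=[O:7])[O:9][OH:3]>>c1c[n+:1]([O-:3])ccc1C1CCC1.C[C:2]([OH:7])=[O:9]`. The step drawn here, read from left to right, is an oxidation of a pyridine at nitrogen to its N-oxide by a peracid. Partner A is `c1cc(C2CCC2)cc[n:1]1`, which bears N1, and partner B is `C[C:2](=[O:7])[O:9][OH:3]`, which bears C2, O3, H3, O7 and O9.

Read the drawing with me. Partner A is a six-membered ring with one nitrogen, and a four-membered carbon ring hangs on the ring carbon opposite that nitrogen. In partner B, O3 carries H3 and is joined to O9. O9 is joined to C2, and C2 carries O7 as its carbonyl oxygen. Two bonds form, N1-O3 and H3-O7, and two break, O3-H3 and O3-O9. On the product side C2-O7 drops to a single bond and O9-C2 rises to a double bond.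

What should you make of this from the structures alone? The forecaster reasoned that the cyclobutyl group would make the nitrogen a little more nucleophilic, and it judged that effect to be small. The forecaster reasoned that a weak oxygen-oxygen bond and a strong nitrogen-oxygen bond would make the step quite exothermic. It expected a transition state before the midpoint of the path for such a step. The forecaster guessed a single figure for the barrier.

Where should the proton sit at the saddle point? The forecaster expected H3 to stay on O3, because the proton transfer should trail the oxygen transfer. It guessed a length for O3-H3 near that of a normal hydroxyl group. It guessed a length for H3-O7 typical of a firm contact to a carbonyl oxygen.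

Now open the calculation. Energies need one convention: barriers are counted from the separated molecules; unless something else is named they are given in electronic energy, in the gas phase, at ωB97M-V/def2-TZVP//B3LYP-D3(BJ)/def2-SVP. The two sides of the step come with a reaction energy of -21.4 kcal/mol in electronic energy between the separate, relaxed molecules of the two sides at ωB97M-V/def2-TZVP//B3LYP-D3(BJ)/def2-SVP in the gas phase. And how high is the pass between them? The calculation gives a barrier of 21.9 kcal/mol in electronic energy above the separated molecules at ωB97M-V/def2-TZVP//B3LYP-D3(BJ)/def2-SVP in the gas phase. The blind forecast of 16.0 kcal/mol for the barrier in electronic energy above the separated molecules at ωB97M-V/def2-TZVP//B3LYP-D3(BJ)/def2-SVP in the gas phase was 5.9 kcal/mol too low.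

What does the top of that pass look like? The saddle point carries a single imaginary frequency of 396i cm-1, and the path runs in one stage. Start with the proton. You begin from O3-H3 at 1.01 Å at the reactant end of the path, and the optimised structure has O3-H3 at 1.01 Å at the transition state. The forecast of 1.02 Å for O3-H3 was 0.01 Å too long, which counts as a hit. On the receiving oxygen, the same structure has H3-O7 at 1.60 Å. The forecast of 1.60 Å for H3-O7 was exactly right, which counts as a hit.

What about the heavy atoms? The peroxide link starts from O3-O9 at 1.43 Å at the reactant end of the path, and the saddle point has O3-O9 at 1.89 Å at the transition state. The new link to nitrogen appears as N1-O3 at 1.81 Å, on the way to N1-O3 at 1.29 Å at the product end of the path.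

Which way does charge travel? For that question you need the scheme: charges are IAO charges and bond orders are Wiberg bond orders in the IAO basis, at B3LYP-D3(BJ)/def2-SVP. Across the two partners, partner A has given up 0.44 e of charge at the transition state, and partner B has taken up 0.44 e of charge at the transition state. At the nitrogen, compare N1 with a charge of -0.24 e at the reactant end of the path with N1 with a charge of -0.04 e at the transition state. At the departing oxygen, compare O9 with a charge of -0.18 e at the reactant end of the path with O9 with a charge of -0.39 e at the transition state.

Finally, how far has each bond come? Take the heavy atoms: N1-O3 has covered 38% of the way to its product bond order, and O3-O9 has covered 54% of the way to its product bond order. Then the proton: H3-O7 has covered 25% of the way to its product bond order, and O3-H3 has covered 1% of the way to its product bond order. On average the four forming and breaking bonds stand at 29% of their change in bond order. The blind forecast that the transition state would be early holds: the saddle point is early.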